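`CC[C:8]#[N+:3][CH2-:6].CS[CH:9]=[CH2:2]`

Two bonds have to be made: C8-C9 forms, and C6-C2 forms. Nothing is drawn as breaking outright. The labelled reaction is `CC[C:8]#[N+:3][CH2-:6].CS[CH:9]=[CH2:2]>>CC[C:8]1=[N:3][CH2:6][CH2:2][C@H:9]1SC`.

The first molecule, `CC[C:8]#[N+:3][CH2-:6]`, carries three reacting atoms in a row. C6 is a methylene end with a formal negative charge, N3 in the middle has a formal positive charge, and C8 is triply bonded to N3 and bears the ethyl group. The second molecule, `CS[CH:9]=[CH2:2]`, is an alkene. C2 is its unsubstituted methylene end, and C9 bears the methylthio group.

What does the product look like? In `CC[C:8]1=[N:3][CH2:6][CH2:2][C@H:9]1SC` the five labelled atoms make up a five-membered ring. C8 keeps a double bond to N3, and C9 has become a stereocentre that holds the methylthio group next to C8. C9-C2 drops to a single bond in the drawing. The formal charges on C6 and N3 are gone.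

The drawings leave several things open. How high is the climb? Where on the path does the transition state lie? Do the two new bonds close together, or does one of them run ahead of the other?

To follow the path, two conventions are needed. For the energies, the level is B3LYP-D3(BJ)/def2-SVP in the gas phase and the energies are given in electronic energy, unless something else is named; a barrier is counted from the complex of the two partners. For the bonds, by bond order is meant the Wiberg bond order in the IAO basis.

Where do the two pairs of carbon atoms stand near the reactant end of the path? Here the thing to look at is the gap between C8 and C9 on one side and between C6 and C2 on the other. In the calculation, at 2% of the stretch of the path in which the bonds change the electronic energy at B3LYP-D3(BJ)/def2-SVP in the gas phase is 5.8 kcal/mol above the complex of the two partners, with C8-C9 at 2.72 Å (bond order 0.06), C6-C2 at 2.96 Å (0.06).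

How high is the top of the path? The computed profile has a barrier in electronic energy above the complex of the two partners at B3LYP-D3(BJ)/def2-SVP in the gas phase that comes to 10.2 kcal/mol. A single-point energy on the same geometries gives a barrier in electronic energy above the complex of the two partners at ωB97M-V/def2-TZVP//B3LYP-D3(BJ)/def2-SVP in the gas phase that comes to 11.6 kcal/mol.

Where along the bond changes does that top lie? According to the computed path, the transition state lies at 37% of the stretch of the path in which the bonds change. In terms of the bonds themselves, judged by how far the bond changes have come, the transition state is early.

What remains to be done near the product end? The ring is now the thing to inspect, again through the same two carbon-carbon contacts and the energy that goes with them. The optimised path shows that at 97% of the stretch of the path in which the bonds change the electronic energy at B3LYP-D3(BJ)/def2-SVP in the gas phase is 50.1 kcal/mol below the complex of the two partners, with C8-C9 at 1.73 Å (bond order 0.90), C6-C2 at 1.68 Å (0.95).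

That leaves the question of sequence. The two ends of the alkene differ, one carrying the methylthio group and the other only hydrogen atoms, and the two ends of the three-atom partner differ as well. Does this difference show up as one bond closing before the other? The bond orders followed from one end of the path to the other settle it: along the path C6-C2 and C8-C9 change together.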